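`Fc1ccccc1/[CH:4]=[CH:1]\[CH2:5][O:2][CH:7]=[CH2:8]`

I list the bond changes. C8-C4 forms. O2-C5 breaks. Those are the two events that carry atoms from one partner to another. Around them the drawn structures shift four bonds in kind. C7-O2 rises to a double bond. C5-C1 rises to a double bond. C8-C7 drops to a single bond. C1-C4 drops to a single bond.

Now the molecule itself. I start from `Fc1ccccc1/[CH:4]=[CH:1]\[CH2:5][O:2][CH:7]=[CH2:8]`. I trace the chain atom by atom: C4, C1, C5, O2, C7, C8. C4 bears the fluorophenyl ring. C8 is the terminal methylene of the vinyl ether. C5 is the methylene between the alkene and the oxygen. Joining C8 to C4 closes that chain into a loop, so the reacting atoms form a ring of six at the transition state, and the calculation finds it as a boat. The end of the journey is `Fc1ccccc1[C@H:4]([CH2:8][CH:7]=[O:2])[CH:1]=[CH2:5]`. There O2 sits in an aldehyde, C5 is a terminal alkene carbon, and C4 is a stereocentre carrying the aryl group.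

I write down what is open. Where on the path does the top lie? How long are the two critical contacts there? Do the forming and the breaking bond change together, or one after the other? How high is the climb?

I need conventions to read anything. On bonding, bond orders are Wiberg bond orders in the IAO basis and charges are IAO charges. On energies, unless something else is named, an energy here is an electronic energy at B3LYP-D3(BJ)/def2-SVP in the gas phase, and a barrier is counted from the minimum at the reactant end of the path.

I walk from the reactant end and stop at the top. What I look at there is the pair of contacts across the ring, carbon to carbon on one side and oxygen to carbon on the other. The computed path says that at 40% of the stretch of the path in which the bonds change the electronic energy at B3LYP-D3(BJ)/def2-SVP in the gas phase is 32.2 kcal/mol above the minimum at the reactant end of the path, with C8-C4 at 2.50 Å (bond order 0.26), O2-C5 at 2.03 Å (0.34). Where is the saddle point? The transition state lies at 40% of the stretch of the path in which the bonds change.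

The height goes down next. The climb comes out as a 32.2 kcal/mol barrier in electronic energy above the minimum at the reactant end of the path at B3LYP-D3(BJ)/def2-SVP in the gas phase. A single-point energy on the same geometry gives a 39.8 kcal/mol barrier in electronic energy above the minimum at the reactant end of the path at ωB97M-V/def2-TZVP//B3LYP-D3(BJ)/def2-SVP in the gas phase.

I move on toward the product end. The same two contacts are the things to watch, and the energy with them. What stands where the oxygen used to hold its methylene? What stands between the two carbon ends? In the calculation, at 75% of the stretch of the path in which the bonds change the electronic energy at B3LYP-D3(BJ)/def2-SVP in the gas phase is 20.8 kcal/mol above the minimum at the reactant end of the path, with C8-C4 at 2.05 Å (bond order 0.67), O2-C5 at 2.37 Å (0.07).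

One question is still open, the sequence of the two events. I want each bond's own midpoint for that. For the breaking bond, O2-C5 is half changed at 31% of the stretch of the path in which the bonds change. For the forming bond, C8-C4 is half changed at 59% of that stretch. As for the sequence, along the path C8-C4 lags behind O2-C5.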